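`CS(=O)(=O)[N:9]=[N+:2]=[N-:1].CC(C)(C)[C:8]#[CH:6]`

Two new bonds have to be made, N9-C8 and N1-C6, on the way across `CS(=O)(=O)[N:9]=[N+:2]=[N-:1].CC(C)(C)[C:8]#[CH:6]>>CC(C)(C)[c:8]1[n:9](S(C)(=O)=O)[n:2][n:1][cH:6]1`. Does anything have to break? The drawing marks no bond as broken outright: N9-N2 and N2-N1 stay in the product ring, and C8-C6 stays as well, a triple bond on the left and a ring bond on the right. The tert-butyl group stands on C8 and the methanesulfonyl group on N9, so the two groups end up on neighbouring ring atoms. As drawn, from left to right, this step is a 1,3-dipolar cycloaddition of an azide to an alkyne. At the saddle point the reacting atoms N9, N2, N1, C6 and C8 form a ring of five atoms.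

What has to be known before any number can be trusted? First, where the geometries come from: the saddle point and the minima on both sides were optimised at B3LYP-D3(BJ)/def2-SVP, and every other level here is a single point on those geometries. The level is B3LYP-D3(BJ)/def2-SVP in the gas phase, the energies are given in electronic energy and a barrier is counted from the separated molecules, unless something else is named. How high is the barrier at the geometry's own level, what does each other level give for this one saddle point, and how far apart do the values stand?

The geometry's own level gives a barrier that comes to 9.8 kcal/mol in electronic energy above the separated molecules at B3LYP-D3(BJ)/def2-SVP in the gas phase. What does a first single point return? It returns a barrier that comes to 17.8 kcal/mol in electronic energy above the separated molecules at B3LYP/def2-SVP//B3LYP-D3(BJ)/def2-SVP in the gas phase. Another functional on the same basis set brings a barrier that comes to 10.2 kcal/mol in electronic energy above the separated molecules at PBE0-D3(BJ)/def2-SVP//B3LYP-D3(BJ)/def2-SVP in the gas phase. A second basis set under that functional yields a barrier that comes to 14.6 kcal/mol in electronic energy above the separated molecules at PBE0-D3(BJ)/def2-TZVP//B3LYP-D3(BJ)/def2-SVP in the gas phase. A third functional, back on the first basis set, has a barrier that comes to 14.6 kcal/mol in electronic energy above the separated molecules at ωB97X-D/def2-SVP//B3LYP-D3(BJ)/def2-SVP in the gas phase. The remaining level changes functional and basis set at once, and the calculation arrives at a barrier that comes to 14.9 kcal/mol in electronic energy above the separated molecules at M06-2X/6-31G(d)//B3LYP-D3(BJ)/def2-SVP in the gas phase.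

And the other end of the step? The geometry's own level has a reaction energy of -68.2 kcal/mol in electronic energy between the separate, relaxed molecules of the two sides at B3LYP-D3(BJ)/def2-SVP in the gas phase. Then comes a reaction energy of -58.5 kcal/mol in electronic energy between the separate, relaxed molecules of the two sides at B3LYP/def2-SVP//B3LYP-D3(BJ)/def2-SVP in the gas phase. The next level gives a reaction energy of -76.5 kcal/mol in electronic energy between the separate, relaxed molecules of the two sides at PBE0-D3(BJ)/def2-SVP//B3LYP-D3(BJ)/def2-SVP in the gas phase. Its partner on the second basis set gives a reaction energy of -66.8 kcal/mol in electronic energy between the separate, relaxed molecules of the two sides at PBE0-D3(BJ)/def2-TZVP//B3LYP-D3(BJ)/def2-SVP in the gas phase. The third functional yields a reaction energy of -73.6 kcal/mol in electronic energy between the separate, relaxed molecules of the two sides at ωB97X-D/def2-SVP//B3LYP-D3(BJ)/def2-SVP in the gas phase. The remaining level has a reaction energy of -70.5 kcal/mol in electronic energy between the separate, relaxed molecules of the two sides at M06-2X/6-31G(d)//B3LYP-D3(BJ)/def2-SVP in the gas phase.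

How far does each barrier stand from the value at the geometry's own level? Taking the levels in the same order, going from B3LYP-D3(BJ)/def2-SVP to B3LYP/def2-SVP//B3LYP-D3(BJ)/def2-SVP, in electronic energy in the gas phase, raises the barrier, counted from the separated molecules, by 8.0 kcal/mol. For the second functional, going from B3LYP-D3(BJ)/def2-SVP to PBE0-D3(BJ)/def2-SVP//B3LYP-D3(BJ)/def2-SVP, in electronic energy in the gas phase, moves the barrier, counted from the separated molecules, by 0.4 kcal/mol: the two values count as about the same. With the second basis set, going from B3LYP-D3(BJ)/def2-SVP to PBE0-D3(BJ)/def2-TZVP//B3LYP-D3(BJ)/def2-SVP, in electronic energy in the gas phase, raises the barrier, counted from the separated molecules, by 4.8 kcal/mol. For the third functional, going from B3LYP-D3(BJ)/def2-SVP to ωB97X-D/def2-SVP//B3LYP-D3(BJ)/def2-SVP, in electronic energy in the gas phase, raises the barrier, counted from the separated molecules, by 4.8 kcal/mol. Finally, going from B3LYP-D3(BJ)/def2-SVP to M06-2X/6-31G(d)//B3LYP-D3(BJ)/def2-SVP, in electronic energy in the gas phase, raises the barrier, counted from the separated molecules, by 5.1 kcal/mol. Outside that comparison, ωB97M-V/def2-TZVP, which benchmarks usually find more accurate, gives this step a barrier of 17.8 kcal/mol and a reaction energy of -63.7 kcal/mol on the same geometries.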